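Question: how does the barrier of each of two computed reactions read in five kinds of energy, from electronic energy to free energy, and what do the two sets show side by side?

`[H]/N=C1\OC[C@]12[NH:4][CH2:5]2` is the one starting molecule of the first reaction; `O[CH:10]=[O:2]` and `N[CH:13]=[C:11]1C[CH2:7]1` are the two starting molecules of the second reaction.

The molecule of the first reaction is built from two rings that share one carbon atom, a stereocentre. One ring has four members: the shared carbon, a methylene group, an oxygen and a carbon that carries an exocyclic imine group with its own hydrogen. The other ring has three members: the shared carbon, a nitrogen and a methylene carbon. That nitrogen is N4, a secondary amine with one hydrogen. The methylene carbon is C5, and H5 is one of its two hydrogens. N4 and C5 are direct neighbours in their ring. What changes is told by two bonds. C5-H5 breaks and N4-H5 forms. The product is `[H]/N=C1\OC[C@]12[NH2+:4][CH-:5]2`. Both rings are still there, and the imine group, the ring oxygen and the stereocentre are untouched as drawn. New at the end are two formal charges. N4 now carries two hydrogens and a positive charge, and C5 keeps one hydrogen and carries a negative charge. The molecule stays neutral overall, with opposite charges on adjacent ring atoms.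

Now the second reaction. One partner is formic acid: C10 carries a hydrogen, a hydroxyl group and the carbonyl oxygen O2. The other partner has a three-membered ring made of carbon alone. C11 is a ring carbon joined by an exocyclic double bond to C13, and C13 carries an amino group and one hydrogen. C7 is a ring methylene next to C11, and H7 is one of its hydrogens. C10-C13 forms and O2-H7 forms, while C7-H7 breaks. C13-C11 drops to a single bond, C11-C7 rises to a double bond, and C10-O2 drops to a single bond. At the transition state the reacting atoms form a ring of six atoms: C10, O2, H7, C7, C11 and C13. The product is `N[CH:13]([CH:10](O)[OH:2])[C:11]1=[CH:7]C1`. C10 now carries two hydroxyl groups, the old one and the one made of O2 and H7. C13 has become a saturated carbon that bears the amino group, C10 and C11. The double bond now lies inside the carbon ring, and the carbonyl group is gone. This product is drawn free of formal charges.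

Side by side, the drawings show this. In both reactions a hydrogen leaves a methylene carbon of a three-membered ring and ends on a heteroatom: nitrogen in the first reaction, oxygen in the second. The first reaction moves that hydrogen to the neighbouring atom and touches nothing else; the second joins two molecules through a new carbon-carbon bond and shifts a double bond along the way. The first ends with a pair of formal charges, the second with a neutral diol. The rings, the heteroatoms and the functional groups differ as well. On the count of molecules and on the hydrogen, two molecules go into the second reaction, one into the first reaction; in both a hydrogen is among the atoms whose bonds form or break.

How high is each barrier, and in which kind of energy?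

The first reaction's barriers are counted from the minimum at the reactant end of the path, the second's from the separated molecules; all stand at ωB97M-V/def2-TZVP on geometries from B3LYP-D3(BJ)/def2-SVP in the gas phase. The frequencies at B3LYP-D3(BJ)/def2-SVP give the zero-point and thermal terms; the temperature is 298.15 K. From electronic energy to free energy, the first reaction's barrier in kcal/mol reads 66.0, 62.4 (zero-point energy added), 62.4 (enthalpy), 62.4 (free energy, harmonic, 1 atm), 62.4 (free energy, low modes after Grimme, 1 M). For the second reaction, in kcal/mol: 52.5 in electronic energy, 51.1 with zero-point energy, 50.3 as an enthalpy, 63.1 as a free energy (harmonic, 1 atm), 61.6 as a free energy (low modes after Grimme, 1 M).

What does zero-point energy do to each barrier? In the calculation, zero-point energy shifts the first reaction's barrier by -3.6 kcal/mol and the second reaction's by -1.4 kcal/mol; 2.2 kcal/mol lies between the two steps, and the lower one is the first reaction's. Which step along each set is the largest in size? Taken step by step, the largest single step in size is zero-point energy in the first reaction, -3.6 kcal/mol, and the entropy term in the second, +12.8 kcal/mol. Next comes the step from enthalpy to free energy: from enthalpy to free energy (harmonic, 1 atm) the second reaction's barrier shifts by +12.8 kcal/mol and the first reaction's by 0.0 kcal/mol; 12.8 kcal/mol lies between the two steps, and the higher one is the second reaction's. The fifth kind of energy is given for another standard state. Moving the standard state from 1 atm to 1 M lowers the free-energy barrier by 1.9 kcal/mol at 298.15 K (RT ln 24.46) where two molecules become one saddle point, as in the second reaction, and leaves it as it is where one species goes in, as in the first reaction. Which barrier stands higher at the two ends of the sets? The computed answer is that the first reaction's barrier is the higher in both: by 13.5 kcal/mol in electronic energy and by 0.8 kcal/mol in free energy (low modes after Grimme, 1 M), a gap narrower by 12.7 kcal/mol. How does the step from enthalpy to free energy come out in other pairs of this kind? The step from enthalpy to free energy is the higher for the reaction from two molecules, as in 100 of 100 pairs of this kind. Where two molecules must meet, the saddle point has less freedom of motion than the separate molecules; the entropy lost, times the temperature, adds to the free-energy barrier.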